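`CC(C)[C:1]([C:4](C)=[O:5])=[C:8]=[O:3].[CH:9]#[CH:7]`

An isopropyl group sits on C1 and a methyl group on C4, C1 stands between the ketone carbon C4 and the ketene carbon C8, and the alkyne carbons C7 and C9 carry only hydrogen. The reaction as drawn is `CC(C)[C:1]([C:4](C)=[O:5])=[C:8]=[O:3].[CH:9]#[CH:7]>>CC(C)[c:1]1[c:4](C)[o:5][cH:9][cH:7][c:8]1=[O:3]`. As drawn, from left to right, this step is a [4+2] cycloaddition of an alpha-oxoketene with an alkyne to a 4H-pyran-4-one. Two bonds form, O5-C9 and C8-C7. C4-C1 rises to a double bond, O5-C4 drops to a single bond, C1-C8 drops to a single bond, and C7-C9 drops from a triple to a double bond. The product has a six-membered ring.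

The forecaster reasoned that acetylene would be a poor partner with no polarizing groups. It reasoned that the straight alkyne would have to bend at both ends. Those two points should push the barrier up. The forecaster judged that the four-atom chain from O5 to C8 would still react readily, mistakenly taking it to be low in energy and already held in shape, whereas this oxoketene is a high-energy species that can turn about its C4-C1 single bond. The forecaster reasoned that two pi bonds would be traded for two sigma bonds. The forecaster expected the cumulated ketene to be used up and the new ring to gain delocalization, so the step should release energy.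

Unless something else is named, an energy here is an electronic energy at ωB97M-V/def2-TZVP on geometries from B3LYP-D3(BJ)/def2-SVP in the gas phase, and a barrier is counted from the separated molecules. The climb to the saddle point is a 25.6 kcal/mol barrier in electronic energy above the separated molecules at ωB97M-V/def2-TZVP//B3LYP-D3(BJ)/def2-SVP in the gas phase. The blind forecast of 27.0 kcal/mol for the barrier in electronic energy above the separated molecules at ωB97M-V/def2-TZVP//B3LYP-D3(BJ)/def2-SVP in the gas phase was 1.4 kcal/mol too high, which counts as a hit. With zero-point energy the same climb is a 26.8 kcal/mol barrier in electronic energy with zero-point energy above the separated molecules at ωB97M-V/def2-TZVP//B3LYP-D3(BJ)/def2-SVP in the gas phase. Enthalpy gives a 25.8 kcal/mol barrier in enthalpy above the separated molecules at ωB97M-V/def2-TZVP//B3LYP-D3(BJ)/def2-SVP in the gas phase. The free energy of activation is the quantity a rate depends on: the gap in free energy between the saddle point and the starting molecules. The harmonic treatment gives a 37.4 kcal/mol barrier in free energy (harmonic, 1 atm) above the separated molecules at ωB97M-V/def2-TZVP//B3LYP-D3(BJ)/def2-SVP in the gas phase. Treating the low modes separately gives a 37.4 kcal/mol barrier in free energy (low modes after Grimme, 1 atm) above the separated molecules at ωB97M-V/def2-TZVP//B3LYP-D3(BJ)/def2-SVP in the gas phase. Changing the standard state gives a 35.5 kcal/mol barrier in free energy (harmonic, 1 M) above the separated molecules at ωB97M-V/def2-TZVP//B3LYP-D3(BJ)/def2-SVP in the gas phase. With the low-mode treatment on that standard state comes a 35.5 kcal/mol barrier in free energy (low modes after Grimme, 1 M) above the separated molecules at ωB97M-V/def2-TZVP//B3LYP-D3(BJ)/def2-SVP in the gas phase.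

Now keep the geometries and change the method: the barrier in electronic energy above the separated molecules in the gas phase, always with the saddle point and the minima on both sides as optimised at B3LYP-D3(BJ)/def2-SVP, comes to 18.7 kcal/mol at B3LYP-D3(BJ)/def2-SVP, 22.0 kcal/mol at B3LYP/6-31G(d), 27.0 kcal/mol at M06-2X/def2-TZVP, 17.8 kcal/mol at PBE0-D3(BJ)/def2-SVP and 25.6 kcal/mol at ωB97M-V/def2-TZVP. Taken one at a time, in electronic energy in the gas phase, the change from B3LYP-D3(BJ)/def2-SVP to B3LYP/6-31G(d)//B3LYP-D3(BJ)/def2-SVP raises the barrier, counted from the separated molecules, by 3.3 kcal/mol. Next, in electronic energy in the gas phase, the change from B3LYP-D3(BJ)/def2-SVP to M06-2X/def2-TZVP//B3LYP-D3(BJ)/def2-SVP raises the barrier, counted from the separated molecules, by 8.3 kcal/mol. Finally, in electronic energy in the gas phase, the change from B3LYP-D3(BJ)/def2-SVP to PBE0-D3(BJ)/def2-SVP//B3LYP-D3(BJ)/def2-SVP moves the barrier, counted from the separated molecules, by 0.9 kcal/mol, which counts as about the same.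

The step closes with a reaction energy in electronic energy between the minima at the two ends of the path at ωB97M-V/def2-TZVP//B3LYP-D3(BJ)/def2-SVP in the gas phase that comes to -55.3 kcal/mol. The same two minima give a reaction energy in electronic energy between the minima at the two ends of the path at B3LYP-D3(BJ)/def2-SVP in the gas phase that comes to -61.5 kcal/mol. The separate molecules give a reaction energy in electronic energy between the separate, relaxed molecules of the two sides at ωB97M-V/def2-TZVP//B3LYP-D3(BJ)/def2-SVP in the gas phase that comes to -57.3 kcal/mol. The blind forecast of -48.0 kcal/mol for the reaction energy in electronic energy between the separate, relaxed molecules of the two sides at ωB97M-V/def2-TZVP//B3LYP-D3(BJ)/def2-SVP in the gas phase was 9.3 kcal/mol too high.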